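The first thought on seeing the two structures would go to the ester group one carbon away from the nitrogen of the amine borane. The reaction as drawn is `COC(=O)C[NH2+:9][BH3-:1].C1CC1[CH:4]=[O:2]>>COC(=O)C[NH:9][BH2:1].C1CC1[CH2:4][OH:2]`. As drawn, from left to right, this step is a transfer of two hydrogens from an amine borane to a carbonyl group. Partner A is `[BH3-:1][NH2+:9]CC(=O)OC`, which bears B1, H1, H9 and N9, and partner B is `[O:2]=[CH:4]C1CC1`, which bears O2 and C4. Two bonds form, H9-O2 and H1-C4, and two break, H9-N9 and B1-H1. C4-O2 drops to a single bond. The ester group and the cyclopropyl group appear unchanged on the two sides of the drawing.

The forecaster reasoned that the ester group should make H9 more acidic by inductive withdrawal, which should help the proton transfer. It reasoned that the same withdrawal should drain electron density from B1 through N9, which should make H1 a poorer hydride. The forecaster judged the hydride push to be rate-determining, so this loss should hurt the rate. The cyclopropyl group on C4 was thought to donate mildly through its bent bonds. That donation should stabilize the carbonyl group and make C4 a bit less electrophilic, which should raise the barrier slightly. Bringing two molecules together should also carry an entropic penalty in free energy. The forecaster concluded that these effects should allow an estimate of the barrier.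

For the transition state, the forecaster reasoned that the hydride transfer should run ahead of the proton transfer. The polarizable B1-H1 bond should stretch substantially, while H9-N9 should only be beginning to lengthen. The forecaster assumed one stretched length for each of these two bonds. The forecaster concluded that an advanced hydride and a lagging proton would place the transition state centrally along the path.

The energies come next. The level is ωB97M-V/def2-TZVP//B3LYP-D3(BJ)/def2-SVP in the gas phase, the energies are given in free energy (harmonic, 1 M) and a barrier is counted from the separated molecules, unless something else is named. Across the whole step, the calculation finds a reaction energy that comes to -16.6 kcal/mol in free energy (harmonic, 1 M) between the separate, relaxed molecules of the two sides at ωB97M-V/def2-TZVP//B3LYP-D3(BJ)/def2-SVP in the gas phase. Reaching the top of the path requires 23.4 kcal/mol of electronic energy to distort partner A into its transition-state shape at B3LYP-D3(BJ)/def2-SVP in the gas phase. Partner B needs 16.5 kcal/mol of electronic energy to distort partner B into its transition-state shape at B3LYP-D3(BJ)/def2-SVP in the gas phase. Against these costs stands an electronic interaction energy of -36.7 kcal/mol between the two distorted partners at the transition state at B3LYP-D3(BJ)/def2-SVP in the gas phase. At the top of the path stands a barrier that comes to 3.1 kcal/mol in electronic energy above the separated molecules at B3LYP-D3(BJ)/def2-SVP in the gas phase. Turning to free energy, with the saddle point and the minima on both sides kept as optimised at B3LYP-D3(BJ)/def2-SVP, the barrier in free energy (harmonic, 1 M) above the separated molecules in the gas phase comes to 12.5 kcal/mol at B3LYP-D3(BJ)/def2-SVP, 20.6 kcal/mol at B3LYP/6-31G(d), 15.8 kcal/mol at B3LYP-D3(BJ)/def2-TZVP, 9.6 kcal/mol at PBE0-D3(BJ)/def2-SVP and 18.3 kcal/mol at ωB97M-V/def2-TZVP. The blind forecast of 30.0 kcal/mol for the barrier in free energy (harmonic, 1 M) above the separated molecules at ωB97M-V/def2-TZVP//B3LYP-D3(BJ)/def2-SVP in the gas phase turned out 11.7 kcal/mol too high.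

The geometry of the hydrogen on nitrogen comes next: the path begins with an H9-N9 distance of 1.04 Å at the reactant end of the path and arrives at an H9-N9 distance of 1.17 Å at the transition state. The forecast of 1.12 Å for H9-N9 turned out 0.05 Å too short, which counts as a hit. On boron, the corresponding pair is a B1-H1 distance of 1.23 Å at the reactant end of the path and a B1-H1 distance of 1.37 Å at the transition state. The forecast of 1.40 Å for B1-H1 turned out 0.03 Å too long, which counts as a hit. At the receiving atoms, the optimised structure has an H9-O2 distance of 1.32 Å and an H1-C4 distance of 1.39 Å.

The electronic structure of this point comes into view through two conventions: the charges are IAO charges and the bond orders are of Wiberg's kind, in the IAO basis, at B3LYP-D3(BJ)/def2-SVP. Between the heavy atoms, the transition state shows a bond order of 1.35 for C4-O2 at the transition state and a bond order of 0.92 for B1-N9. The path runs in one stage, with a synchronicity of 0.88 at the transition state. On the departing side, H9-N9 has made 31% of its change in bond order at the transition state, and B1-H1 has made 48% of its change in bond order. On the receiving side, H9-O2 has made 33% of its change in bond order, and H1-C4 has made 46% of its change in bond order. Over the whole set, on average the four forming and breaking bonds stand at 39% of their change in bond order. The blind forecast that the transition state would be central does not hold: the saddle point is early.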